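`COC[C:7]#[N+:2][S-:3].FC(F)(F)[C:8]#[CH:9]>>COC[c:7]1[n:2][s:3][cH:9][c:8]1C(F)(F)F`

`Fc1ccccc1[C:7]#[N+:2][S-:3].FC(F)(F)[C:8]#[CH:9]>>Fc1ccccc1-[c:7]1[n:2][s:3][cH:9][c:8]1C(F)(F)F`

Each of the two reactions drawn here, read from left to right, is a 1,3-dipolar cycloaddition of a nitrile sulfide to an alkyne.

The methoxymethyl member and the 2-fluorophenyl member share one alkyne, a terminal one: C8 bears the trifluoromethyl group, C9 bears a hydrogen atom, and a triple bond joins the two carbons. They also share the reacting part of the other molecule, the nitrile sulfide unit: C7 is triply bonded to N2, which carries a formal positive charge, and N2 is bonded to S3, which carries a formal negative charge. In both reactions two bonds form, C7-C8 and S3-C9, and no bond breaks as drawn. C7-N2 and C8-C9 are drawn as triple bonds in the reactants and as ring bonds in the products.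

The one group that is changed sits directly on C7, an atom that gains a bond. In the methoxymethyl member, C7 carries a methylene carbon that bears a methoxy group. In the 2-fluorophenyl member, C7 carries a benzene ring, attached through one ring carbon, with a fluorine atom on the neighbouring ring carbon.

Each product is an isothiazole, a five-membered ring of three carbons, one nitrogen and one sulfur. Its ring runs through C7, N2, S3, C9 and C8 and closes back on C7. The varied group stands on C7, the trifluoromethyl group on C8 and the hydrogen atom on C9.

For either member a barrier is the height above the separated molecules; all barriers here are electronic energies in the gas phase; one set of geometries, from B3LYP-D3(BJ)/def2-SVP, serves both levels; which barrier is the lower is said only for gaps over 1.0 kcal/mol.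

At M06-2X/def2-TZVP the calculation gives 6.4 kcal/mol for the methoxymethyl member and 8.5 kcal/mol for the 2-fluorophenyl member; the gap is 2.1 kcal/mol, and the lower barrier is the methoxymethyl member's.

At ωB97M-V/def2-TZVP one finds a barrier of 5.1 kcal/mol for the methoxymethyl member and of 6.3 kcal/mol for the 2-fluorophenyl member; the gap is 1.2 kcal/mol, and the lower barrier is the methoxymethyl member's.

The change from M06-2X/def2-TZVP to ωB97M-V/def2-TZVP moves the methoxymethyl member's barrier by -1.3 kcal/mol and the 2-fluorophenyl member's by -2.2 kcal/mol: the gap (the 2-fluorophenyl member's barrier less the methoxymethyl member's) goes from +2.1 kcal/mol to +1.2 kcal/mol and so moves by 0.9 kcal/mol.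

Among 363 counted pairs that 281 reactions of the class form, the sizes of the moves have these medians: 1.9 kcal/mol for a barrier, 0.1 kcal/mol for a gap; for eight of ten gaps the move is 0.4 kcal/mol or less; counted over the 131 pairs whose gap is called at M06-2X/def2-TZVP: the same order at ωB97M-V/def2-TZVP in 108, the other order in none, too close to call in 23; this pair is one of those counted.

Should a further pair of this class come up, the gap at M06-2X/def2-TZVP stands for the gap at ωB97M-V/def2-TZVP, give or take 0.4 kcal/mol in eight cases of ten; a barrier by itself moves by 1.9 kcal/mol in the median, at least twice as far as a gap (0.1 kcal/mol); the 0.4 kcal/mol comes from the spread of the gaps' moves and says nothing of the error of either level.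

This pair's gap moves by 0.9 kcal/mol, beyond the allowance of 0.4 kcal/mol; the pair's order holds: the methoxymethyl member has the lower barrier at M06-2X/def2-TZVP and at ωB97M-V/def2-TZVP.

How often such an estimate holds was counted on some computed cases of the class; for further cases it may hold less often.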